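`C[C:7](C)=[N:2][NH:3][CH2:5][NH2:4]`

Two bonds carry the step: C7-N4 forms and C5-N4 breaks. The reactant is `C[C:7](C)=[N:2][NH:3][CH2:5][NH2:4]` and the product is `C[C:7](C)(/[N:2]=[NH+:3]\[CH2-:5])[NH2:4]`.

What does that mean for the amino group? In the reactant N4 is bonded to the methylene carbon C5, which hangs on N3. In the product N4 is bonded to C7, the carbon that bears the two methyl groups. The amino group therefore migrates from one end of the chain to the other, past the two nitrogen atoms N3 and N2.

What happens to the atoms that stay in the chain? As drawn, C7 is doubly bonded to N2 in the reactant, and C7-N2 drops to a single bond in the product. The double bond is then drawn between N2 and N3. N3 carries a formal positive charge in the product and C5 a formal negative charge, while the reactant is drawn with no formal charges at all.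

Which atoms have to come together at the saddle point? N4 has to reach C7 while still being attached to C5, and the chain from C5 through N3 and N2 to C7 links the two carbons. At the saddle point the reacting atoms form a ring of five atoms: C7, N2, N3, C5 and N4.

Where do the geometries come from, and how are the energies counted? For everything below, energies are given in electronic energy at B3LYP-D3(BJ)/def2-SVP in the gas phase, unless something else is named, and a barrier is counted from the minimum at the reactant end of the path. Every other level named is a single point on those same optimised structures.

How high is the barrier, and how does the number move from one level to the next? The calculation finds that, with the saddle point and the minima on both sides kept as optimised at B3LYP-D3(BJ)/def2-SVP, the barrier in electronic energy above the minimum at the reactant end of the path in the gas phase comes to 61.0 kcal/mol at B3LYP/def2-SVP, 57.7 kcal/mol at M06-2X/def2-TZVP, 56.7 kcal/mol at ωB97M-V/def2-TZVP and 58.4 kcal/mol at B3LYP-D3(BJ)/def2-SVP.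

How does the product end compare with the reactant end? At the geometry's own level the calculation gives a reaction energy of 25.6 kcal/mol in electronic energy between the minima at the two ends of the path at B3LYP-D3(BJ)/def2-SVP in the gas phase. With the dispersion term left off it gives a reaction energy of 27.7 kcal/mol in electronic energy between the minima at the two ends of the path at B3LYP/def2-SVP//B3LYP-D3(BJ)/def2-SVP in the gas phase. The next functional gives a reaction energy of 27.3 kcal/mol in electronic energy between the minima at the two ends of the path at M06-2X/def2-TZVP//B3LYP-D3(BJ)/def2-SVP in the gas phase. The last one gives a reaction energy of 28.2 kcal/mol in electronic energy between the minima at the two ends of the path at ωB97M-V/def2-TZVP//B3LYP-D3(BJ)/def2-SVP in the gas phase.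

What remains is each shift of the barrier against the geometry's own level, in the same order of levels. According to the calculation, going from B3LYP-D3(BJ)/def2-SVP to B3LYP/def2-SVP//B3LYP-D3(BJ)/def2-SVP, in electronic energy in the gas phase, raises the barrier, counted from the minimum at the reactant end of the path, by 2.6 kcal/mol. Next, going from B3LYP-D3(BJ)/def2-SVP to M06-2X/def2-TZVP//B3LYP-D3(BJ)/def2-SVP, in electronic energy in the gas phase, moves the barrier, counted from the minimum at the reactant end of the path, by 0.7 kcal/mol, which counts as about the same. Finally, going from B3LYP-D3(BJ)/def2-SVP to ωB97M-V/def2-TZVP//B3LYP-D3(BJ)/def2-SVP, in electronic energy in the gas phase, lowers the barrier, counted from the minimum at the reactant end of the path, by 1.7 kcal/mol.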